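The bonds to be made and broken carry their atom labels in the reaction as drawn: `C[S@:4](=[O:7])[S:8][CH2:3]c1ccc(Br)cc1>>C[S:4][OH:7].Brc1ccc([CH:3]=[S:8])cc1`. The step drawn here, read from left to right, is a syn elimination of a thiosulfinate over five centres, giving a thiocarbonyl compound and a sulfenic acid. The left side holds one molecule, the thiosulfinate `C[S@:4](=[O:7])[S:8][CH2:3]c1ccc(Br)cc1`. Its S4 bears a methyl group, a double bond to O7 and a single bond to S8, and the drawing marks S4 as a stereocentre. S8 joins S4 to the carbon C3, which carries H3, a second hydrogen and a benzene ring with bromine para to C3. The right side holds two molecules. One is the sulfenic acid `C[S:4][OH:7]`, a chain of methyl group, S4, O7 and H3, in which S4 has two neighbours and the drawing marks no stereocentre. The other is the thiocarbonyl compound `[S:8]=[CH:3]c1ccc(Br)cc1`, in which C3 bears one hydrogen, the para-bromophenyl ring and S8. H3-O7 is the new bond on the product side, while H3-C3 and S8-S4 are gone. C3-S8 rises to a double bond and S4-O7 drops to a single bond. The energies are electronic, in the gas phase; the two levels differ in how the energy is computed, not in the structures: the geometries are those of B3LYP-D3(BJ)/def2-SVP; a reaction energy is the difference between the separate, relaxed molecules of the two sides. At B3LYP-D3(BJ)/def2-SVP this step's reaction energy is 12.8 kcal/mol; at B3LYP-D3(BJ)/def2-TZVP it is 20.0 kcal/mol: a shift of +7.2 kcal/mol. Over 83 counted steps of this class, the median shift is +7.1 kcal/mol and eight of ten fall between +5.6 kcal/mol and +8.2 kcal/mol; this step, one of those counted, lies inside that span. As to a further step of the class, the reaction energy at B3LYP-D3(BJ)/def2-TZVP is estimated as the one at B3LYP-D3(BJ)/def2-SVP plus 7.1 kcal/mol, usually to within 1.5 kcal/mol, that span's farthest reach from its median; that margin is on the change of level alone. Worked on this step, 12.8 kcal/mol plus 7.1 kcal/mol makes 19.9 kcal/mol, where B3LYP-D3(BJ)/def2-TZVP gives 20.0 kcal/mol, 0.1 kcal/mol away, inside the margin.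

How often such an estimate holds was counted on some computed cases of the class; for further cases it may hold less often.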